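Student: When this alcohol gives off dihydrogen by itself, what do the atoms do along the way, and how high is the climb?

Tutor: Start with the drawing of the reactant, `CC(C)(C#N)[CH2:6][OH:3]`. The carbinol carbon C6 carries the hydroxyl oxygen O3, the hydrogen H6 and one further hydrogen that stays where it is. Its fourth neighbour is a quaternary carbon that holds two methyl groups and the cyano group. O3 carries H3. The products are the aldehyde `CC(C)(C#N)[CH:6]=[O:3]` and dihydrogen `[H][H]`. Reading one side against the other, C6-H6 breaks, O3-H3 breaks, H6-H3 forms, and C6-O3 rises to a double bond. The reacting atoms C6, H6, H3 and O3 close a ring of four atoms at the transition state. The bonds to the quaternary carbon, the methyl groups and the cyano group are drawn alike on both sides.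

Now to what one could say from the structures alone. A forecaster who saw no number of the calculation reasoned that the cyano group would make H6 a poorer hydride and H3 a better proton. It thought that these two effects should roughly cancel in the barrier. The forecaster argued that a tight four-membered arrangement is costly in itself, so it expected a very high barrier. On the sequence, the forecaster pictured C6-H6 stretching first, with H6 expected to come close to H3. The new bond H6-H3 should then be established while O3-H3 would still be short, so that O3-H3 would complete its rupture afterwards. The forecaster judged the arrangement at the top to be like neither end, so it expected a central transition state. It assumed a single saddle with no hidden intermediate, so the path should run in one stage.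

Then the calculation. Two conventions come before the numbers: the level is B3LYP-D3(BJ)/def2-SVP in the gas phase and the energies are given in electronic energy, unless something else is named; a barrier is counted from the minimum at the reactant end of the path. Also, by bond order is meant the Wiberg bond order in the IAO basis, by charge the IAO charge.

Follow the path from the alcohol toward the products and stop at the top, where the four-membered ring is the thing to look at. There, at 42% of the stretch of the path in which the bonds change the electronic energy at B3LYP-D3(BJ)/def2-SVP in the gas phase is 88.5 kcal/mol above the minimum at the reactant end of the path, with H6-H3 at 1.01 Å (bond order 0.26), C6-H6 at 1.46 Å (0.39), O3-H3 at 1.39 Å (0.17). In the calculation the climb comes out as an 88.5 kcal/mol barrier in electronic energy above the minimum at the reactant end of the path at B3LYP-D3(BJ)/def2-SVP in the gas phase. On the same geometries the second level yields a 90.8 kcal/mol barrier in electronic energy above the minimum at the reactant end of the path at ωB97M-V/def2-TZVP//B3LYP-D3(BJ)/def2-SVP in the gas phase. Regarding the height, the blind forecast of 85.0 kcal/mol for the barrier in electronic energy above the minimum at the reactant end of the path at B3LYP-D3(BJ)/def2-SVP in the gas phase lies 3.5 kcal/mol under the calculated value.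

Where on the path does this top lie? The blind forecast that the transition state would be central holds: judged by how far the bond changes have come, the transition state is central.

Do the two hydrogens leave their old partners and find each other in a fixed sequence? As to the sequence, the forecast that H6-H3 would change before O3-H3 along the path is one that the numbers lean against: the bond orders at the top put the breaking of O3-H3 ahead, though the lead is not wide enough on every measure for a firm call.

Next, go on to the product end and look at how the two hydrogens stand to each other and to C6 and O3. Here, at 99% of the stretch of the path in which the bonds change the electronic energy at B3LYP-D3(BJ)/def2-SVP in the gas phase is 44.4 kcal/mol above the minimum at the reactant end of the path, with H6-H3 at 0.76 Å (bond order 0.88), C6-H6 at 1.96 Å (0.03), O3-H3 at 1.99 Å (0.00).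

What remains is the shape of the whole path. The blind forecast that the path would run in one stage holds: along the path the bonds change in one stage.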